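Rings first: compound P, `C(Nn1c(nnc1Cc1n[c:2]([NH:7][C:8](=[O:6])[CH2:4][Cl:3])[s:1]c1)S)(C)=O`, has a triazole ring joined through a methylene bridge to a thiazole ring. The triazole also carries a thiol group and, on a ring nitrogen, an acetylamino group, while the thiazole holds the chloroacetyl amide at C2. Compound Q, `c1(ccc(F)cc1)/[CH:11]=[CH:9]/[C:15](=[O:13])[NH:14][c:12]1ccc(-c2n(c3cc(ccc3n2)[N+](=O)[O-])O)cc1F`, has a benzimidazole ring system bearing a nitro group, with a hydroxyl on a ring nitrogen. A single bond links it to a fluorinated benzene ring, whose C12 holds the amide, and an alkene, C9-C11, leads from C15 to a fluorobenzene ring.

The step, each time, is a turn around the carbon-nitrogen bond in an N-aryl amide. Both drawings show the same core: a carbonyl carbon bonded to a nitrogen that carries a single hydrogen and a ring carbon. The neural network potential OrbMol v2 supplied energies and structures. The neighbours are where they part ways. In compound P, N7 sits on C2, which is bonded to S1 and to a ring nitrogen, and C8 carries C4 with its Cl3. In compound Q, N14 sits on benzene carbon C12, beside the fluorine-bearing carbon, and C15 carries the alkene carbon C9. These molecules differ in more than the groups next to the axis.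

My plan for each molecule is to note the energies, then the ends, then the summit, then whatever else moves. Counting starts at the starting form, with gas-phase electronic energy. I write down a 20.1 kcal/mol barrier for compound P. Each barrier comes from one starting conformer only. Counted from the start, the final form of compound P is 8.4 kcal/mol higher, which leaves 11.7 kcal/mol for the reverse step of compound P. The side of O6 of compound P is held by C2 in the first minimum and by H7 in the second minimum. In the first minimum the torsion angle O6-C8-N7-H7 of compound P is about 180°, at the saddle point 69°, in the second minimum about 5°. At the saddle point C2 and H7 of compound P straddle the carbonyl plane and lean toward O6. At the transition state C8-N7 of compound P comes to 1.46 Å; it is 1.36 Å in the first minimum and 1.38 Å in the second minimum. The sum of the three bond angles at N7 of compound P reads about 340° in the transition state, against 360° in the first minimum and 358° in the second minimum. A turn about C2-N7 of compound P comes with the motion: in the first minimum the departure from flat about C2-N7 of compound P is about 0°, at the saddle point about 35°, in the second minimum about 45°. C8-C4 of compound P turns as well on the way: the torsion angle N7-C8-C4-Cl3 of compound P is about 0° in the first minimum, 179° at the transition state and about -80° in the second minimum. The potential approximates ωB97M-V in def2-TZVPD.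

The second drawing gives a saddle point 15.1 kcal/mol above the start for compound Q. The step of compound Q ends 4.0 kcal/mol above its start, giving a barrier of 11.1 kcal/mol for the way back of compound Q. In the first minimum C12 of compound Q stands on the side of O13, and in the second minimum H14 does. The dihedral angle O13-C15-N14-H14 of compound Q is about 180° in the first minimum, 69° at the transition state and about 10° in the second minimum. At the transition state C12 and H14 of compound Q straddle the carbonyl plane and lean toward O13. C15-N14 of compound Q is 1.38 Å in the first minimum, 1.45 Å in the transition structure and 1.38 Å in the second minimum. The angle sum at N14 of compound Q is 360° in the first minimum, about 340° in the transition structure and 360° in the second minimum. A turn about N14-C12 of compound Q comes with the motion. A single way over the top was computed per molecule, and others may exist. Now I set the two summits side by side. Compound Q passes over a barrier 5.0 kcal/mol lower than that of compound P.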